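On the drawing of `C[C:3](N)([OH:8])[C:5](C)(C)[C:6](=O)O>>C[C:3](N)=[C:5](C)C.O=[C:6](O)[OH:8]`, an amino group and a hydroxyl group sit on one carbon, and the next carbon carries two methyl groups and a carboxylic acid group. The steps classed with this one are steps that start from one molecule, taken from two public data sets and computed anew; they share one pattern of bonds with it: a carbon-oxygen bond forms, a carbon-carbon bond breaks, a carbon-oxygen bond breaks and a carbon-carbon single bond becomes a double bond. The class takes in which changing bonds share an atom and leaves out all else in a structure; in size the members go up to 10 non-hydrogen atoms.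

The starting material `C[C:3](N)([OH:8])[C:5](C)(C)[C:6](=O)O` is an open-chain molecule with ten non-hydrogen atoms: six carbons, one nitrogen and three oxygens. C3 has four neighbours: a methyl carbon, the amino nitrogen, the hydroxyl oxygen O8 and C5. C5 has four carbon neighbours: C3, two methyl carbons and C6. C6 is the carbon of the acid group, with a carbonyl oxygen and a hydroxyl oxygen of its own. Neither C3 nor C5 bears a hydrogen. The path from O8 to C6 runs through C3 and C5, three bonds in all. Everything is drawn neutral on both sides of the arrow.

Two bonds break and one forms. C3-O8 breaks, and C6-O8 forms as the new bond, taking the hydroxyl oxygen from C3 to the acid carbon. C5-C6 breaks, and the acid carbon leaves the chain. At the saddle point the reacting atoms C3, C5, C6 and O8 form a ring of four atoms. C3-C5 rises to a double bond: in `C[C:5](C)=[C:3](C)N` C3 bears the methyl and amino groups and C5 bears two methyl groups. In `O=[C:6](O)[OH:8]`, carbonic acid, C6 now bears O8 as its third oxygen.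

Geometries from B3LYP-D3(BJ)/def2-SVP; on them electronic energies in the gas phase, barriers from the minimum at the reactant end of the path. This step's barrier reads 40.8 kcal/mol at B3LYP-D3(BJ)/def2-SVP and 42.2 kcal/mol at ωB97M-V/def2-TZVP, a move by +1.4 kcal/mol. Of its class 343 steps are computed alike: for them that move has a median of +3.6 kcal/mol, and eight of ten lie between +0.9 kcal/mol and +6.6 kcal/mol: this step lies inside that span. What carries over to a next step computed alike is the barrier at B3LYP-D3(BJ)/def2-SVP plus the class's median, with an allowance of 3.0 kcal/mol, as an estimate of the barrier at ωB97M-V/def2-TZVP: of the steps counted, eight of ten or more bear that out. This step's own barriers, 40.8 kcal/mol at B3LYP-D3(BJ)/def2-SVP and 42.2 kcal/mol at ωB97M-V/def2-TZVP, differ by 1.4 kcal/mol; with the median added the sum reads 44.4 kcal/mol and misses by 2.2 kcal/mol: within the allowance; here the barrier at B3LYP-D3(BJ)/def2-SVP taken as it is lies nearer than the sum. This step belongs to the 343 steps counted.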